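`COc1ccc([C:7](=O)[O:9]/[C:2](C)=[N:1]/C)cc1>>COc1ccc([C:7](=O)[N:1](C)[C:2](C)=[O:9])cc1`

`CC(C)(C)[C:7](=O)[O:9]/[C:2](C)=[N:1]/C>>CC(C)(C)[C:7](=O)[N:1](C)[C:2](C)=[O:9]`

Each of the two reactions drawn here, read from left to right, is a Mumm rearrangement.

The 4-methoxyphenyl member and the tert-butyl member share one reacting core. Each starts as an imidate: C2 carries a methyl group, a double bond to N1 and a single bond to O9, and N1 carries a methyl group of its own. O9 is also bonded to C7, a carbonyl carbon, so this oxygen links C2 to an acyl group. The reacting atoms make a chain, N1, C2, O9, C7, with N1 at one end and C7 at the other. In both members, N1-C7 forms and O9-C7 breaks. C2-O9 rises to a double bond and C2-N1 drops to a single bond. The acyl group ends up on N1, and O9 stays on C2 as a carbonyl oxygen.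

One group differs between the two, and it sits directly on C7, the atom that takes the new bond from N1 and loses its bond to O9. In the 4-methoxyphenyl member, C7 is attached to a benzene ring with a methoxy group on the opposite ring carbon. In the tert-butyl member, C7 is attached to a carbon bearing three methyl groups. Each product is an imide: N1 carries its methyl group and two acyl groups, an acetyl group built on C2 and the acyl group built on C7, which keeps its substituent.

The numbers compared are barriers at B3LYP-D3(BJ)/def2-SVP in the gas phase; the zero of both barriers is the reactant at its lowest located minimum; one set of geometries, from B3LYP-D3(BJ)/def2-SVP, serves both kinds of energy, and the harmonic frequencies come from there too; a gap is called only where it is larger than 1.0 kcal/mol; the free energies are for 298.15 K, each molecule taken as an ideal gas at 1 atm. For the 4-methoxyphenyl member the barrier in electronic energy is 21.9 kcal/mol, for the tert-butyl member it is 18.0 kcal/mol; between the two lies a gap of 3.9 kcal/mol, the tert-butyl member being the lower. In free energy the calculation gives 20.6 kcal/mol for the 4-methoxyphenyl member and 17.6 kcal/mol for the tert-butyl member; the gap is 3.0 kcal/mol, and the lower barrier is the tert-butyl member's. Going from electronic energy to free energy, the barrier of the 4-methoxyphenyl member moves by -1.3 kcal/mol, that of the tert-butyl member by -0.4 kcal/mol; the tert-butyl member's barrier less the 4-methoxyphenyl member's makes a gap of -3.9 kcal/mol before the change and of -3.0 kcal/mol after, a move of 0.9 kcal/mol. Over 136 counted pairs, made of 109 reactions of this class, the sizes of the moves have these medians: 0.2 kcal/mol for a barrier, 0.3 kcal/mol for a gap; for eight of ten gaps the move is 0.6 kcal/mol or less; where the gap is called in electronic energy, in 70 pairs, the order holds in free energy in 66, turns in none and is too close to call in 4; this pair is among those counted. Turning to a further pair of the class, the gap in electronic energy stands for the gap in free energy, give or take 0.6 kcal/mol in eight cases of ten; a barrier's own median move, 0.2 kcal/mol, does not exceed a gap's 0.3 kcal/mol; none of these numbers says how accurate the harmonic treatment is. Worked on this pair: a move of 0.9 kcal/mol, beyond the allowance of 0.6 kcal/mol; and the order stands: the lower barrier is the tert-butyl member's in electronic energy and in free energy.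

How often such an estimate holds was counted on some computed cases of the class; for further cases it may hold less often.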